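In `CC(=O)[C:3](C)=[N+:1]=[N-:9].CCN(C)[C:7]#[N:2]>>CCN(C)[C:7]1=[N:2][N:9]=[N:1][C@:3]1(C)C(C)=O`, two bonds have to be made, C3-C7 and N9-N2, and no bond is drawn as broken outright. C3 and N9 are the two ends of the diazo unit, with N1 between them, and C7 and N2 are the two atoms of the cyano group. C3 carries a methyl group and a carbonyl group, while C7 carries the nitrogen with its ethyl and methyl groups. Joining the two ends to the two atoms of the cyano group closes a ring of five atoms as drawn: C3, N1, N9, N2 and C7. C3-N1 drops to a single bond. C7-N2 is drawn triple in the reactant and double in the product. As drawn, from left to right, this step is a 1,3-dipolar cycloaddition of a diazo compound to a cyano group.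

The saddle point and the minima on both sides were optimised at B3LYP-D3(BJ)/def2-SVP, and each further level discussed below is a single point on those geometries. At the saddle point the reacting atoms form a ring of five atoms, and the carbonyl group on C3 is s-trans. Two questions are open. How high is the barrier at the level of the optimisation, and what number does each further level attach to this saddle point?

What follows is electronic energy at B3LYP-D3(BJ)/def2-SVP in the gas phase, with each barrier counted from the separated molecules, wherever nothing else is named. For the geometry's own level, the calculation arrives at a barrier of 20.6 kcal/mol at B3LYP-D3(BJ)/def2-SVP in the gas phase, in electronic energy, above the separated molecules. The step as a whole comes with a -17.6 kcal/mol reaction energy at B3LYP-D3(BJ)/def2-SVP in the gas phase, in electronic energy, between the separate, relaxed molecules of the two sides.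

The discussion now turns to the single points, beginning with B3LYP/6-31G(d). Here the saddle point carries a barrier of 28.7 kcal/mol at B3LYP/6-31G(d)//B3LYP-D3(BJ)/def2-SVP in the gas phase, in electronic energy, above the separated molecules. The two sides of the reaction are separated by a -10.2 kcal/mol reaction energy at B3LYP/6-31G(d)//B3LYP-D3(BJ)/def2-SVP in the gas phase, in electronic energy, between the separate, relaxed molecules of the two sides. From B3LYP-D3(BJ)/def2-SVP to B3LYP/6-31G(d)//B3LYP-D3(BJ)/def2-SVP the barrier, counted from the separated molecules, rises by 8.1 kcal/mol; both barriers are in electronic energy in the gas phase.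

What of PBE0-D3(BJ)/def2-SVP? This single point yields a barrier of 20.1 kcal/mol at PBE0-D3(BJ)/def2-SVP//B3LYP-D3(BJ)/def2-SVP in the gas phase, in electronic energy, above the separated molecules. For the whole step it finds a -25.9 kcal/mol reaction energy at PBE0-D3(BJ)/def2-SVP//B3LYP-D3(BJ)/def2-SVP in the gas phase, in electronic energy, between the separate, relaxed molecules of the two sides. From B3LYP-D3(BJ)/def2-SVP to PBE0-D3(BJ)/def2-SVP//B3LYP-D3(BJ)/def2-SVP the barrier, counted from the separated molecules, moves by 0.5 kcal/mol: the two values count as about the same; both barriers are in electronic energy in the gas phase.

One further level remains, PBE0-D3(BJ)/def2-TZVP. The saddle point here stands at a barrier of 23.2 kcal/mol at PBE0-D3(BJ)/def2-TZVP//B3LYP-D3(BJ)/def2-SVP in the gas phase, in electronic energy, above the separated molecules. The last single point assigns the step a -21.6 kcal/mol reaction energy at PBE0-D3(BJ)/def2-TZVP//B3LYP-D3(BJ)/def2-SVP in the gas phase, in electronic energy, between the separate, relaxed molecules of the two sides. From B3LYP-D3(BJ)/def2-SVP to PBE0-D3(BJ)/def2-TZVP//B3LYP-D3(BJ)/def2-SVP the barrier, counted from the separated molecules, rises by 2.6 kcal/mol; both barriers are in electronic energy in the gas phase.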